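`[H]/N=C1/[C:2](C)=[C:4]([NH2:7])[CH:1]1C>>[H]/N=C1/[C:2](C)([C-:4]=[NH2+:7])[CH:1]1C` is the first reaction, and `O=CN[CH:6]=[O:5]>>O=C[NH+]=[C-:6][OH:5]` is the second reaction. Each starts from a single small molecule and rearranges it into a single isomer. Each product is drawn with a carbon that carries a negative formal charge next to a nitrogen that carries a positive one. I read these drawings the way I read any scheme: what goes in, which bonds are touched, what is new at the end.

Take the first reaction. The starting material `[H]/N=C1/[C:2](C)=[C:4]([NH2:7])[CH:1]1C` is a ring of four carbons. One ring carbon carries an exocyclic imine, a carbon-nitrogen double bond whose nitrogen holds one hydrogen. Next to it comes C2, which bears a methyl group and is doubly bonded to C4. C4 bears the amino group, and N7 is its nitrogen. C1 closes the ring between C4 and the imine carbon, and it bears a hydrogen and the other methyl group.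

What changes? C1 lets go of C4 and takes hold of C2. In labels, C1-C4 breaks and C1-C2 forms. The product `[H]/N=C1/[C:2](C)([C-:4]=[NH2+:7])[CH:1]1C` has a ring of three carbons: the imine carbon, C2 and C1. C4 has left the ring and hangs on C2 as a side group. C4-C2 drops to a single bond, and C4-N7 rises to a double bond. In the drawing C4 now has only two neighbours, C2 and N7, and carries the negative formal charge, while N7 keeps both hydrogens and carries the positive one. C2 ends with four carbon neighbours: its methyl group, C1, C4 and the imine carbon. No hydrogen changes place. At the transition state three of the four named atoms form a ring, and one of the changing bonds lies outside it. How high is the barrier for this ring contraction, and how does it look in each kind of energy?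

The level is ωB97M-V/def2-TZVP on geometries from B3LYP-D3(BJ)/def2-SVP in the gas phase throughout; each barrier is counted from the minimum at the reactant end of the path. Temperature 298.15 K; zero-point and thermal terms from the frequencies at B3LYP-D3(BJ)/def2-SVP. From electronic energy to free energy, the first reaction's barrier in kcal/mol reads 72.5, 70.1 (zero-point energy added), 70.1 (enthalpy), 70.0 (free energy, harmonic, 1 atm), 70.0 (free energy, low modes after Grimme, 1 M).

Now the second reaction. The starting material `O=CN[CH:6]=[O:5]` is an open chain: one nitrogen, holding one hydrogen, with a formyl group on either side. Only one of the two formyl groups takes part. Its carbon is C6, its oxygen is O5 and its hydrogen is H6. H6 moves from C6 to the neighbouring O5. In labels, C6-H6 breaks and O5-H6 forms. C6-O5 drops to a single bond. The product `O=C[NH+]=[C-:6][OH:5]` has a hydroxyl group where the carbonyl oxygen was. C6 has no hydrogen left, carries the negative formal charge, and is drawn with a double bond to the nitrogen, which carries the positive charge. The other formyl group goes through untouched. At the transition state the reacting atoms form a ring of three atoms. How high is the barrier for this hydrogen shift?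

From electronic energy to free energy, the second reaction's barrier in kcal/mol reads 75.4, 71.4 (zero-point energy added), 71.6 (enthalpy), 71.0 (free energy, harmonic, 1 atm), 71.0 (free energy, low modes after Grimme, 1 M).

Read off the drawings, the two have things in common. One molecule goes in and one isomer comes out. A group moves from one atom to the atom next door, and a ring of three atoms appears at the transition state. The carbon that ends with the negative formal charge has two neighbours, one of them a nitrogen drawn with a double bond to it. They also differ in plain ways. In the first reaction the moving group is a carbon, the carbon skeleton is rebuilt and a ring contracts; there is no oxygen anywhere. In the second reaction the chain of heavy atoms stays in place, there is no ring in either drawn molecule, and the thing that moves is a hydrogen.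

Sorted by the kind of atoms involved, one or more of the bonds that form or break in the second reaction end at a hydrogen atom, in the first reaction none does; both start from one molecule and end as one. What does the zero-point energy do to each barrier? In the calculation, adding zero-point energy moves the second reaction's barrier by -4.0 kcal/mol and the first reaction's by -2.4 kcal/mol: the second reaction's step is the lower by 1.6 kcal/mol. And the step from enthalpy to free energy? Here going from enthalpy to free energy (harmonic, 1 atm) moves the first reaction's barrier by -0.1 kcal/mol and the second's by -0.6 kcal/mol: about the same step in both. How ordinary are these zero-point steps among many computed reactions? For comparison, among the 4,051 computed reactions from one molecule with no hydrogen among the atoms whose bonds form or break the zero-point step has a median of -1.8 kcal/mol and its first and last tenth at -3.3 kcal/mol and -0.8 kcal/mol: the first reaction's, -2.4 kcal/mol, lies between these two tenths. Likewise, the second reaction's zero-point step, -4.0 kcal/mol, lies between the first and the last tenth of the 2,900 computed reactions from one molecule with a hydrogen among the atoms whose bonds form or break: median -3.7 kcal/mol, first and last tenth -5.5 kcal/mol and -2.6 kcal/mol. Then comes the standard state. From 1 atm to 1 M neither free-energy barrier moves: in each reaction one species becomes one saddle point. Which barrier stands above the other? By the computed numbers, the second reaction's barrier is the higher in both: by 2.9 kcal/mol in electronic energy and by 1.0 kcal/mol in free energy (low modes after Grimme, 1 M), a gap narrower by 1.9 kcal/mol. In this pair, the zero-point step is the lower where a hydrogen is among the atoms whose bonds form or break, as in 81 of 100 pairs of this kind.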